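On seeing the structures, the forecaster pictured a group transfer through a closed ring of the reacting atoms. What the drawn structures show can be put plainly. The whole step is `C[N:3](C)[CH:5](C)[NH2:2].[H]/[N:7]=[N:6]/[H]>>C[N:3](C)[NH:6][NH2:7].[H]/[N:2]=[CH:5]\C`, and partner A is `C[CH:5]([NH2:2])[N:3](C)C`, which bears N2, N3, H2 and C5, and partner B is `[H]/[N:7]=[N:6]/[H]`, which bears N6 and N7. In partner A, the carbon C5 bears a methyl group, the amino nitrogen N2 and the dimethylamino nitrogen N3. Partner B is a pair of doubly bonded nitrogens, each with one hydrogen. On the product side N3 is attached to N6, the former H2 sits on N7, and C5 and N2 are left as a carbon-nitrogen double bond. The bonds N3-C5 and N2-H2 break, while N3-N6 and N7-H2 form. The atoms N2, C5, N3, N6, N7 and H2 make up a ring of six at the transition state.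

The forecaster reasoned that the bonds spent were strong and that the new nitrogen-nitrogen single bond was a weak return for them. It reasoned that the new carbon-nitrogen double bond would only partly make up the difference. From this balance the forecaster expected a transition state pushed toward the product side, a late one. The forecaster argued that handing over an amino nitrogen should be harder than handing over a hydrogen, since a nitrogen could not bridge two centres with a spherical orbital. The barrier was therefore expected to be high. The forecaster thought that the lone pair on N2 and the methyl group on C5 would steady the developing positive character at carbon, and that this would keep the barrier from being extreme. For the geometry, the forecaster expected the breaking N3-C5 bond to be strongly stretched at the transition state. The forming N3-N6 bond should, in the forecaster's view, already be fairly short, shorter than the breaking one.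

The geometry of the optimised saddle point comes next, bond by bond. At the start of the path, the link from the aminal carbon to the dimethylamino nitrogen shows an N3-C5 distance of 1.50 Å at the reactant end of the path. At the saddle point the calculation finds an N3-C5 distance of 1.73 Å at the transition state. For this breaking bond, the forecast of 2.15 Å for N3-C5 came out 0.42 Å too long. The new nitrogen-nitrogen contact has an N3-N6 distance of 1.85 Å, to be set beside an N3-N6 distance of 1.48 Å at the product end of the path. The blind forecast of 1.90 Å for N3-N6 at the transition state came out 0.05 Å too long, which counts as a hit. But the guess that the forming N3-N6 bond would be shorter than the breaking N3-C5 bond at the transition state does not hold. The hydrogen in transit is described by an N2-H2 distance of 1.48 Å and an N7-H2 distance of 1.16 Å.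

How far each bond has come is a question for bond orders; here bond orders are Wiberg bond orders in the IAO basis and charges are IAO charges, at B3LYP-D3(BJ)/def2-SVP. For the hydrogen transfer, N2-H2 stands at 67% of its change in bond order at the transition state, and N7-H2 stands at 67% of its change in bond order. For the two bonds at the migrating nitrogen, N3-N6 stands at 59% of its change in bond order, and N3-C5 stands at 34% of its change in bond order. In the computed structure, at the transition state, N3-N6 is further along than N3-C5. Over the whole set, on average the four forming and breaking bonds stand at 57% of their change in bond order at the transition state. The same analysis yields a synchronicity of 0.86 at the transition state, and along the path the bonds change in one stage. On the position of the saddle point along the path, the blind forecast that the transition state would be late does not hold: the transition state is central.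

The two bonds that only change their order complete the ring: the computed structure has C5-N2 with a bond order of 1.35 at the transition state and N6-N7 with a bond order of 1.38. The flow of charge between the molecules is also available: partner A has given up 0.12 e of charge at the transition state. On the migrating nitrogen itself, the analysis assigns N3 with a charge of -0.25 e at the reactant end of the path and N3 with a charge of -0.10 e at the transition state.

What remains is the energy. As to convention, barriers are counted from the separated molecules; unless something else is named they are given in electronic energy, in the gas phase, at ωB97M-V/def2-TZVP//B3LYP-D3(BJ)/def2-SVP. Between the two sides of the equation the calculation gives a 15.4 kcal/mol reaction energy in electronic energy between the separate, relaxed molecules of the two sides at ωB97M-V/def2-TZVP//B3LYP-D3(BJ)/def2-SVP in the gas phase. Passing through the six-membered ring costs a barrier of 47.1 kcal/mol in electronic energy above the separated molecules at ωB97M-V/def2-TZVP//B3LYP-D3(BJ)/def2-SVP in the gas phase. Against that figure, the blind forecast of 45.0 kcal/mol for the barrier in electronic energy above the separated molecules at ωB97M-V/def2-TZVP//B3LYP-D3(BJ)/def2-SVP in the gas phase came out 2.1 kcal/mol too low.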